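Let us start with what the forecaster has on the board and what stays hidden. It has the two drawn structures, the bonds that change, the method and the medium. It has no energy, no distance and no bond order from the calculation.

The reactant is `[H]/N=C\[C-:6]1[CH2:7][N+:3]1(C)C`. We see a ring of three atoms: C6 with a formal negative charge, the methylene carbon C7, and N3 with a formal positive charge and two methyl groups. C6 also carries the imine side chain. The product is `[H]/N=C\[C:6](=[CH2:7])[N:3](C)C`. The ring is gone, both formal charges are gone, and N3 remains attached to C6 as a dimethylamino group. As drawn, N3-C7 breaks. As drawn, C6-C7 rises to a double bond.

Now the reasoning from the structures alone. The forecaster reasoned that the lone pair on the carbanion would push toward the methylene carbon while the ammonium centre would pull the electrons of the breaking bond onto nitrogen. It reasoned that the positive charge on nitrogen would be relieved as the bond stretches, so the nitrogen should leave readily. The forecaster thought the imine group would steady the carbanion and add something to the barrier, but it thought the same group would also support the forming double bond at the saddle point. The forecaster expected the opened ring and the cancelled charges to make the step run strongly toward the product. From that it expected a quick climb to the saddle point. It also expected the saddle point to come soon on the path, with the breaking bond stretched only partway beyond its length in the ring.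

Then we turn to the calculation, geometry before energy. As for the course of the opening, the path has a single stage. In the ring the calculation gives an N3-C7 distance of 1.50 Å at the reactant end of the path. At the saddle point it gives an N3-C7 distance of 1.81 Å at the transition state. To say how much bonding remains we need a convention: bond orders are Wiberg bond orders in the IAO basis and charges are IAO charges, at B3LYP-D3(BJ)/def2-SVP. With that, the calculation gives a bond order of 0.60 for N3-C7 at the transition state, and N3-C7 stands at 38% of its change in bond order. The two ring bonds that stay show a bond order of 1.26 for C6-C7 and a bond order of 0.95 for N3-C6. For the charge on nitrogen the calculation gives 0.04 e on N3 at the reactant end of the path and -0.03 e on N3 at the transition state.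

Now the heights. One convention for the energies: the level is ωB97M-V/def2-TZVP//B3LYP-D3(BJ)/def2-SVP in the gas phase and the energies are given in electronic energy, unless something else is named; a barrier is counted from the minimum at the reactant end of the path. For the whole step the calculation gives a reaction energy of -53.1 kcal/mol in electronic energy between the minima at the two ends of the path at ωB97M-V/def2-TZVP//B3LYP-D3(BJ)/def2-SVP in the gas phase. How high is the climb, and how does it depend on the functional? According to the calculation, the same saddle point gives a barrier in electronic energy above the minimum at the reactant end of the path in the gas phase of 13.2 kcal/mol at B3LYP-D3(BJ)/def2-SVP, 18.9 kcal/mol at M06-2X/def2-TZVP and 17.4 kcal/mol at ωB97M-V/def2-TZVP.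

That leaves the three items, one at a time. On the length of the breaking bond: the blind forecast of 1.95 Å for N3-C7 at the transition state came out 0.14 Å too long, which counts as a hit. On the place of the saddle point along the path: the blind forecast that the transition state would be early holds: this is an early transition state. On the barrier: the blind forecast of 10.0 kcal/mol for the barrier in electronic energy above the minimum at the reactant end of the path at ωB97M-V/def2-TZVP//B3LYP-D3(BJ)/def2-SVP in the gas phase came out 7.4 kcal/mol too low.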